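I begin with what the forecaster could see. It had the two drawn structures, the list of changing bonds, the method and the medium. It had no energy, no length and no bond order from the calculation.

The reactant is `CN(C)C(=O)[C:5]#[C:3][CH2:2][O:7][CH:1]=[CH2:6]`. I read along the chain. C6 is the methylene end of a vinyl group. C1 joins it to O7. O7 is bonded to C2, a methylene carbon. C2 is bonded to C3, and C3 is triply bonded to C5. C5 carries the dimethylamide group.

The product is `CN(C)C(=O)[C:5]([CH2:6][CH:1]=[O:7])=[C:3]=[CH2:2]`. I compare the two drawings. C6-C5 forms. O7-C2 breaks. C1-O7 rises to a double bond. C2-C3 rises to a double bond. C6-C1 drops to a single bond. The triple bond of the reactant is drawn as a double bond in the product. The reacting atoms C6, C1, O7, C2, C3 and C5 close a ring of six atoms at the saddle point.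

Now the forecast. The forecaster reasoned that C6 would be the electron-rich end. It reasoned that the amide carbonyl would draw density from C5 and make it an acceptor for C6, but this is mistaken: the carbonyl makes the far alkyne carbon, C3, the electrophilic one. On the forecaster's premise, the pairing of C6 with C5 should bring the barrier down relative to the parent ether without the amide. The forecaster thought that the parent barrier would itself be raised, because a linear alkyne would have to bend toward the allene. From these two pulls it guessed its barrier.

On geometry, the forecaster expected the carbon-oxygen bond to be stretched beyond its resting length. It expected the new carbon-carbon contact to be still long at that point. The forecaster judged that both partial bonds would stand about midway in their change. It expected some release of energy as well, and it guessed a central transition state.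

I turn to the optimised saddle point, and I take the new bond as my opening question. How long is it there? The structure shows a C6-C5 distance of 2.21 Å at the transition state. For the carbon-carbon contact, the forecast of 2.25 Å for C6-C5 came out 0.04 Å too long, which counts as a hit.

Next I look at the bond to oxygen. It starts from an O7-C2 distance of 1.42 Å at the reactant end of the path. At the top of the path I find an O7-C2 distance of 1.82 Å at the transition state. The forecast of 1.95 Å for O7-C2 came out 0.13 Å too long, which counts as a hit.

Is this a true saddle point? The frequency analysis has a single imaginary frequency of 517i cm-1. As for the course of the path, the path has a single stage.

Now I need an energy, and a convention comes with it: unless something else is named, an energy here is an electronic energy at B3LYP-D3(BJ)/def2-SVP in the gas phase, and a barrier is counted from the reactant at its lowest located minimum. How high is the climb? The calculation gives a barrier in electronic energy above the reactant at its lowest located minimum at B3LYP-D3(BJ)/def2-SVP in the gas phase that comes to 29.0 kcal/mol. Concerning that height, the blind forecast of 26.0 kcal/mol for the barrier in electronic energy above the reactant at its lowest located minimum at B3LYP-D3(BJ)/def2-SVP in the gas phase came out 3.0 kcal/mol too low.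

The other side of the hill comes next. The two ends of the reaction are separated by a reaction energy of -25.5 kcal/mol in electronic energy between the separate, relaxed molecules of the two sides at B3LYP-D3(BJ)/def2-SVP in the gas phase.

One question is left. Where on the way does the saddle point stand? I need bond orders for that, and a note on their meaning: the charges are IAO charges and the bond orders are of Wiberg's kind, in the IAO basis. For the new bond, C6-C5 has made 33% of its change in bond order at the transition state. For the bond to oxygen, O7-C2 has made 47% of its change in bond order. Over the pair, the two forming and breaking bonds have made 40% of their change in bond order on average. On the place of the saddle point along the way, the blind forecast that the transition state would be central does not hold: this is an early transition state.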